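How high is the barrier of the step below, and what does that number become when the kind of energy and the level of theory change?

In `O=C(c1ccc([C:1]#[N+:6][S-:5])cc1)C(F)(F)F`, C1 bears a phenyl ring with a trifluoroacetyl group in the para position and is triple-bonded to N6, which carries the positive formal charge, while S5 at the chain end carries the negative one. In `N#C[C:8]#[C:2]C#N`, C8 and C2 are joined by a triple bond, and each of them bears a cyano group. The step as drawn is `O=C(c1ccc([C:1]#[N+:6][S-:5])cc1)C(F)(F)F.N#C[C:8]#[C:2]C#N>>N#C[c:8]1[c:1](-c2ccc(C(=O)C(F)(F)F)cc2)[n:6][s:5][c:2]1C#N`. C1-C8 and S5-C2 are the new bonds. The drawn product holds a five-membered ring with sulfur and nitrogen side by side. The step drawn here, read from left to right, is a 1,3-dipolar cycloaddition of a nitrile sulfide to an alkyne.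

The forecaster reasoned that nitrile sulfides were fragile, high-energy dipoles with a small gap between their frontier orbitals. The two cyano groups should pull the empty orbital of the alkyne down and ease the approach further. The forecaster expected the distortion on the way to the saddle point to stay slight since both partners were linear around the reacting atoms, a mistaken reason, as linear partners must bend to form the ring. In the forecaster's view, all of this should ease the climb from the separated molecules. The forecaster argued that pi bonds of the dipole and the alkyne would give way to two new sigma bonds and a conjugated ring. The whole step should therefore release energy.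

Barriers are counted from the separated molecules; unless something else is named they are given in electronic energy, in the gas phase, at ωB97M-V/def2-TZVP//B3LYP-D3(BJ)/def2-SVP. The calculation gives a barrier of 4.3 kcal/mol in electronic energy above the separated molecules at ωB97M-V/def2-TZVP//B3LYP-D3(BJ)/def2-SVP in the gas phase. The blind forecast of 8.0 kcal/mol for the barrier in electronic energy above the separated molecules at ωB97M-V/def2-TZVP//B3LYP-D3(BJ)/def2-SVP in the gas phase was 3.7 kcal/mol too high.

Zero-point energy brings a barrier of 4.6 kcal/mol in electronic energy with zero-point energy above the separated molecules at ωB97M-V/def2-TZVP//B3LYP-D3(BJ)/def2-SVP in the gas phase. The enthalpy of activation is the enthalpy difference between the saddle point and the separated molecules, with zero-point and thermal terms included. That kind of energy gives a barrier of 4.3 kcal/mol in enthalpy above the separated molecules at ωB97M-V/def2-TZVP//B3LYP-D3(BJ)/def2-SVP in the gas phase. Free energy then brings a barrier of 15.1 kcal/mol in free energy (harmonic, 1 atm) above the separated molecules at ωB97M-V/def2-TZVP//B3LYP-D3(BJ)/def2-SVP in the gas phase. The treatment of the low modes gives a barrier of 16.3 kcal/mol in free energy (low modes after Grimme, 1 atm) above the separated molecules at ωB97M-V/def2-TZVP//B3LYP-D3(BJ)/def2-SVP in the gas phase. Changing the standard state yields a barrier of 13.2 kcal/mol in free energy (harmonic, 1 M) above the separated molecules at ωB97M-V/def2-TZVP//B3LYP-D3(BJ)/def2-SVP in the gas phase. The low-mode treatment at that standard state yields a barrier of 14.4 kcal/mol in free energy (low modes after Grimme, 1 M) above the separated molecules at ωB97M-V/def2-TZVP//B3LYP-D3(BJ)/def2-SVP in the gas phase.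

On the level of theory, with the saddle point and the minima on both sides kept as optimised at B3LYP-D3(BJ)/def2-SVP, the barrier in electronic energy above the separated molecules in the gas phase comes to 3.3 kcal/mol at B3LYP-D3(BJ)/def2-SVP, 6.4 kcal/mol at M06-2X/6-31G(d), 2.1 kcal/mol at PBE0-D3(BJ)/def2-SVP, 5.9 kcal/mol at ωB97X-D/def2-SVP and 4.3 kcal/mol at ωB97M-V/def2-TZVP. Set against the geometry's own level, going from B3LYP-D3(BJ)/def2-SVP to M06-2X/6-31G(d)//B3LYP-D3(BJ)/def2-SVP, in electronic energy in the gas phase, raises the barrier, counted from the separated molecules, by 3.2 kcal/mol. Likewise, going from B3LYP-D3(BJ)/def2-SVP to ωB97X-D/def2-SVP//B3LYP-D3(BJ)/def2-SVP, in electronic energy in the gas phase, raises the barrier, counted from the separated molecules, by 2.6 kcal/mol. In the third comparison, going from B3LYP-D3(BJ)/def2-SVP to PBE0-D3(BJ)/def2-SVP//B3LYP-D3(BJ)/def2-SVP, in electronic energy in the gas phase, lowers the barrier, counted from the separated molecules, by 1.1 kcal/mol.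

The step leads to a reaction energy in electronic energy between the minima at the two ends of the path at ωB97M-V/def2-TZVP//B3LYP-D3(BJ)/def2-SVP in the gas phase that comes to -83.8 kcal/mol. Alongside stands a reaction energy in electronic energy between the minima at the two ends of the path at B3LYP-D3(BJ)/def2-SVP in the gas phase that comes to -69.3 kcal/mol. The two sides have a reaction energy in electronic energy between the separate, relaxed molecules of the two sides at ωB97M-V/def2-TZVP//B3LYP-D3(BJ)/def2-SVP in the gas phase that comes to -88.8 kcal/mol. The blind forecast of -72.0 kcal/mol for the reaction energy in electronic energy between the separate, relaxed molecules of the two sides at ωB97M-V/def2-TZVP//B3LYP-D3(BJ)/def2-SVP in the gas phase was 16.8 kcal/mol too high.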